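The question: how high is the barrier of the reaction `C/[N+:9]([CH2-:1])=[CH:3]\C#N.CC(=O)[C:7](C)=[CH2:8]>>CC(=O)[C@@:7]1(C)[C@H:3](C#N)[N:9](C)[CH2:1][CH2:8]1`, and how far does that figure differ from one set of surroundings to another?

Start with the groups on the reacting atoms. The first reactant, `[CH2-:1]/[N+:9](C)=[CH:3]/C#N`, is a chain of three atoms, C1, N9 and C3. N9 stands in the centre, carries a methyl group and bears the formal positive charge. C1 is a methylene end with the formal negative charge. C3 is joined to N9 by the drawn double bond and carries one hydrogen and the cyano group. The second reactant, `[CH2:8]=[C:7](C)C(C)=O`, has its reacting atoms in the double bond C7-C8. C8 is a terminal methylene carbon. C7 carries a methyl group and an acetyl group, so the carbonyl carbon stands directly on C7.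

The atom pairing can be read from the product, `CC(=O)[C@:7]1(C)[CH2:8][CH2:1][N:9](C)[C@H:3]1C#N`. C3 is bonded to C7 there, and C1 to C8, so two bonds form: C3-C7 and C1-C8. C3-C7 forms between the carbon with the cyano group and the carbon with the methyl and acetyl groups. C1-C8 forms between two methylene carbons. C7-C8 and C3-N9 drop to single bonds. The atoms C7, C3, N9, C1 and C8 make up a five-membered ring in the product, and N9 keeps its methyl group as a neutral ring nitrogen. C7 ends with four carbon neighbours, C3 keeps its hydrogen and its cyano group, and the two are neighbouring stereocentres. Every atom of both reactants stays in the product: this is an addition in which nothing leaves and no hydrogen moves. The transition state of this step is exo, with the acetyl carbonyl group s-cis to the double bond C7-C8.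

No structure was relaxed in a solvent: each number there rests on single points at the gas-phase geometries and is set against the gas phase; energies are electronic, at B3LYP-D3(BJ)/def2-SVP, the barrier counted from the complex of the two partners; 0.5 kcal/mol or less counts as about the same. The calculation gives this step a barrier of 2.5 kcal/mol in the gas phase. In the conductor-like model acetonitrile lowers the barrier by 0.1 kcal/mol and toluene leaves it unchanged to the tenth of a kcal/mol: both count as about the same as in the gas phase. In SMD acetonitrile leaves the barrier unchanged to the tenth of a kcal/mol and toluene raises it by 0.1 kcal/mol: both count as about the same as in the gas phase. The conductor-like model and SMD lie within 0.5 kcal/mol of each other in the barrier, for each solvent. Charges are IAO charges. The labelled atoms are C1, N9 and C3 of the three-atom chain and C7 and C8 of the double bond; C3-C7 and C1-C8 form at them, and C7-C8 and C3-N9 drop to single bonds. Signs aside, the labelled atoms bear 0.12 e less charge at the transition state than at the reactant end of the path. Of every 100 steps computed alike whose labelled atoms bear over 0.10 e less charge, signs aside, at the transition state, acetonitrile in the conductor-like model lowers the barrier in 31, leaves it about the same in 35 and raises it in 34: this step is one of the 35 with about the same barrier; in SMD acetonitrile leaves this step's barrier about the same.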